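Look at the two alkenes, `C/[CH:7]=[CH:6]\c1ccco1` and `C/[CH:7]=[CH:6]\CC#N`. In each, C7 carries a methyl group. C6 carries a 2-furyl ring in the one and a cyanomethyl group in the other. Their partner in both cases is `[S-:1][N+:2]#[C:9]c1ccccc1`, with a phenyl ring on C9. Draw out the 2-furyl member: `c1ccc([C:9]#[N+:2][S-:1])cc1.C/[CH:7]=[CH:6]\c1ccco1>>C[C@@H:7]1[C:9](c2ccccc2)=[N:2][S:1][C@@H:6]1c1ccco1`. Which bonds must form? C9-C7 forms and S1-C6 forms, and a ring closes. Where does the change sit, then? Right on C6, an atom that gains a bond.

What would you expect from the structures alone? The forecaster reasoned that the 2-furyl ring would conjugate with the double bond and stabilise the character developing at C6. The forecaster argued that the ring would also tighten the frontier orbital gap with the partner from both sides. The forecaster judged that the insulated cyano group would offer none of this. The forecaster expected the conjugation lost from the 2-furyl alkene to offset part of that gain. The forecaster concluded that the 2-furyl member would still have the lower barrier, and that a gap would remain between the two.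

Here the level is ωB97M-V/def2-TZVP//B3LYP-D3(BJ)/def2-SVP in the gas phase, energies are told in electronic energy and a barrier is measured from the separated molecules, save where something else is named. The blind forecast that the 2-furyl member would have the lower barrier does not hold: the barrier in electronic energy above the separated molecules at ωB97M-V/def2-TZVP//B3LYP-D3(BJ)/def2-SVP in the gas phase for the 2-furyl member, 12.0 kcal/mol, is higher than that for the cyanomethyl member, 9.7 kcal/mol. On the size of the difference, the blind forecast of 2.5 kcal/mol for the gap by which the 2-furyl member would lie below the other, both barriers taken in electronic energy above the separated molecules at ωB97M-V/def2-TZVP//B3LYP-D3(BJ)/def2-SVP in the gas phase, came out 4.8 kcal/mol too large. How far apart do the two barriers stand, then? The barrier in electronic energy above the separated molecules at ωB97M-V/def2-TZVP//B3LYP-D3(BJ)/def2-SVP in the gas phase of the 2-furyl member lies 2.3 kcal/mol above that of the cyanomethyl member.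

Turn now to the two transition states. The changed group sits on C6. The next bond to ask about is S1-C6. Charges are IAO charges and bond orders are Wiberg bond orders in the IAO basis, at B3LYP-D3(BJ)/def2-SVP. For this bond, the share of its change in bond order that S1-C6 has made at the transition state of the cyanomethyl member, 28%, is larger than that at the transition state of the 2-furyl member, 22%. And what about C9-C7, and the charges on the reacting atoms? The two members are about the same in the share of its change in bond order that C9-C7 has made, the charge on C9, the charge on S1, the charge on C7 and the charge on C6, all at the transition state.

Where on the path do the two saddle points stand? The transition state is early in both members. And where does the step end? The reaction energy in electronic energy between the separate, relaxed molecules of the two sides at ωB97M-V/def2-TZVP//B3LYP-D3(BJ)/def2-SVP in the gas phase for the 2-furyl member, -48.9 kcal/mol, is higher than that for the cyanomethyl member, -51.7 kcal/mol. At the level of the geometries themselves, the barrier in electronic energy above the separated molecules at B3LYP-D3(BJ)/def2-SVP in the gas phase for the 2-furyl member, 6.8 kcal/mol, is higher than that for the cyanomethyl member, 5.3 kcal/mol.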